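`CCC[C:8]#[N+:2][S-:7].CS[CH:6]=[CH2:9]`

On C8 of the nitrile sulfide `CCC[C:8]#[N+:2][S-:7]` sits a propyl chain, and S7 at the other end of the dipole carries no further group. The alkene partner has a bare methylene end, C9, and a substituted carbon, C6. C6 carries a methylthio group in `[CH2:9]=[CH:6]SC`, joined through sulfur, and an oxazol-2-yl group in `[CH2:9]=[CH:6]c1ncco1`, joined through the ring carbon between oxygen and nitrogen. The varied group stands directly on an atom that gains a bond: S7-C6 forms at C6, and C8-C9 forms at the methylene end. C8-N2 goes from a drawn triple bond to a drawn double bond, and C9-C6 drops to a single bond. Each member ends in a five-membered ring, `CCCC1=NS[C@H](SC)C1` and `CCCC1=NS[C@H](c2ncco2)C1`.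

From the structures, the forecaster reasoned that the comparison would turn on how each group tunes the alkene. The forecaster pictured a soft, high-lying dipole whose cycloadditions would depend on how well the alkene accepts electron density. The methylthio group was expected to donate through its sulfur lone pairs and to do little for the acceptor level of the alkene. Those lone pairs were also expected to repel the incoming S7 somewhat. The oxazol-2-yl ring should extend the pi system of the alkene and lower its acceptor level. It should also spread charge or radical character at C6 into the ring. The forecaster concluded that the oxazol-2-yl member would have the lower barrier by a moderate margin.

The level is ωB97M-V/def2-TZVP//B3LYP-D3(BJ)/def2-SVP in the gas phase and the energies are given in electronic energy, unless something else is named; a barrier is counted from the separated molecules. On the direction of the effect, the blind forecast that the oxazol-2-yl member would have the lower barrier holds: the barrier in electronic energy above the separated molecules at ωB97M-V/def2-TZVP//B3LYP-D3(BJ)/def2-SVP in the gas phase for the methylthio member, 7.3 kcal/mol, is higher than that for the oxazol-2-yl member, 6.2 kcal/mol. As a difference between the members, the barrier in electronic energy above the separated molecules at ωB97M-V/def2-TZVP//B3LYP-D3(BJ)/def2-SVP in the gas phase of the oxazol-2-yl member lies 1.1 kcal/mol below that of the methylthio member. The blind forecast of 2.5 kcal/mol for the gap by which the oxazol-2-yl member would lie below the other, both barriers taken in electronic energy above the separated molecules at ωB97M-V/def2-TZVP//B3LYP-D3(BJ)/def2-SVP in the gas phase, came out 1.4 kcal/mol too large, which counts as a hit.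

The bonds to ask about at the transition state are S7-C6, on the carbon with the varied group, and then C8-C9 at the methylene end. Bond orders are Wiberg bond orders in the IAO basis, at B3LYP-D3(BJ)/def2-SVP. The two members are about the same in the mean share of their change in bond order that the two forming bonds have made, the share of its change in bond order that C8-C9 has made, the share of its change in bond order that S7-C6 has made and the synchronicity, all at the transition state. The transition state is early in both members. At the end of the step, the reaction energy in electronic energy between the separate, relaxed molecules of the two sides at ωB97M-V/def2-TZVP//B3LYP-D3(BJ)/def2-SVP in the gas phase for the methylthio member, -51.4 kcal/mol, is lower than that for the oxazol-2-yl member, -48.5 kcal/mol. Last, the barrier in electronic energy above the separated molecules at B3LYP-D3(BJ)/def2-SVP in the gas phase for the methylthio member, 0.4 kcal/mol, and that for the oxazol-2-yl member, -0.2 kcal/mol, are about the same.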